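On seeing `Fc1cc(F)cc([C:6](=[O:4])/[CH:7]=[CH:2]\[O:8][SiH3:3])c1>>Fc1cc(F)cc(/[C:6]([O:4][SiH3:3])=[CH:7]/[CH:2]=[O:8])c1`, the forecaster pictured a ring closing through silicon. As drawn, from left to right, this step is a 1,5-shift of a silyl group between the two oxygens of a silyl enol ether of a 1,3-dicarbonyl compound.

The reactant carries the silyl group on O8, the oxygen at the end of the chain that runs from C6 through C7 to C2. C6 bears the ketone oxygen O4 and the difluorinated ring. In the product the same three carbons connect O4 and O8, but the silyl group stands on O4. Read off the two drawings, O4-Si3 forms and O8-Si3 breaks. In the same step C6-C7 rises to a double bond and C7-C2 drops to a single bond, while C2-O8 rises to a double bond and O4-C6 drops to a single bond. The ketone of the reactant thus becomes a silyl enol ether, and the enol ether end becomes an aldehyde.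

From these structures alone, the forecaster reasoned that O4, C6, C7, C2, O8 and silicon would make up the ring of the transition state. The forecaster thought that silicon would be partially bound to both oxygens at once, in a trigonal bipyramidal arrangement with the two oxygens roughly apical. The forecaster judged that silicon would accept such hypercoordination readily. It reasoned that the Z geometry of the chain would already place the two oxygens near each other, and that little reorganization would be needed. The forecaster expected the electron-poor ring to weaken the donor ability of O4 slightly. Both silicon-oxygen distances should be stretched beyond a normal single bond yet clearly bonding. The forming O4-Si3 distance should be a little longer than the breaking O8-Si3 distance. The forecaster expected the overall step to be close to thermoneutral, and it concluded that the transition state should be central in position. For the free-energy barrier it reasoned from two things: the cyclic arrangement should cost little entropy, and the electronic reorganization should be modest.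

Along the computed path, the path runs in one stage. What becomes of the two silicon-oxygen distances on the way? The optimised structures have O8-Si3 at 1.72 Å at the reactant end of the path and O8-Si3 at 1.90 Å at the transition state. The forecast of 1.90 Å for O8-Si3 came out exactly right, which counts as a hit. The other oxygen comes next, and here the calculation has O4-Si3 at 1.91 Å. The forecast of 1.97 Å for O4-Si3 came out 0.06 Å too long, which counts as a hit. Beyond that stands O4-Si3 at 1.72 Å at the product end of the path. O4-Si3 at the transition state, 1.91 Å, and O8-Si3, 1.90 Å, are about the same.

Distances are one measure of the bonding around silicon, and bond orders are another: the bond orders are of Wiberg's kind, in the IAO basis and the charges are IAO charges. The two contacts of the silicon carry an O4-Si3 bond order of 0.47 at the transition state and an O8-Si3 bond order of 0.47. How far has each of them travelled? O4-Si3 has made 60% of its change in bond order, and O8-Si3 has made 39% of its change in bond order. On average the two forming and breaking bonds stand at 50% of their change in bond order, and the step has a synchronicity of 0.79 at the transition state. On the position of the saddle point along the path, the blind forecast that the transition state would be central holds: the transition state is central.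

And the four bonds of the chain, which the drawings show exchanging double and single character? Between the carbons the calculation finds a C6-C7 bond order of 1.32 at the transition state and a C7-C2 bond order of 1.40. The two carbon-oxygen bonds stand at a C2-O8 bond order of 1.43 and an O4-C6 bond order of 1.38.

How is charge shared among the atoms of the shifting unit? O8 carries a charge of -0.51 e on O8 at the reactant end of the path, then a charge of -0.45 e on O8 at the transition state. O4 has a charge of -0.45 e on O4 at the reactant end of the path, then a charge of -0.47 e on O4 at the transition state. Si3 has a charge of 0.87 e on Si3 at the reactant end of the path, then a charge of 0.85 e on Si3 at the transition state.

There remains the question of how high the step is, and the convention comes with it: barriers are counted from the minimum at the reactant end of the path; unless something else is named they are given in free energy (harmonic, 1 M), in the gas phase, at B3LYP-D3(BJ)/def2-SVP. The two ends of the path are related by a reaction energy in free energy (harmonic, 1 M) between the minima at the two ends of the path at B3LYP-D3(BJ)/def2-SVP in the gas phase that comes to 1.6 kcal/mol.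

How far does a surrounding medium move the barrier? Going from the gas phase to a conductor-like polarizable continuum model of acetonitrile at B3LYP-D3(BJ)/def2-SVP, in electronic energy, lowers the barrier, counted from the reactant at its lowest located minimum, by 1.3 kcal/mol. Alongside this, going from the gas phase to the SMD (solvation model based on density) continuum model of acetonitrile at B3LYP-D3(BJ)/def2-SVP, in electronic energy, lowers the barrier, counted from the reactant at its lowest located minimum, by 1.6 kcal/mol. For the other medium, going from the gas phase to a conductor-like polarizable continuum model of toluene at B3LYP-D3(BJ)/def2-SVP, in electronic energy, moves the barrier, counted from the reactant at its lowest located minimum, by 0.7 kcal/mol, which counts as about the same. In the same comparison, going from the gas phase to the SMD (solvation model based on density) continuum model of toluene at B3LYP-D3(BJ)/def2-SVP, in electronic energy, moves the barrier, counted from the reactant at its lowest located minimum, by 0.6 kcal/mol, which counts as about the same.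

Evaluated on the same geometries, the step has a 6.9 kcal/mol barrier in free energy (harmonic, 1 M) above the minimum at the reactant end of the path at B3LYP/6-31G(d)//B3LYP-D3(BJ)/def2-SVP in the gas phase. A second evaluation yields a 9.4 kcal/mol barrier in free energy (harmonic, 1 M) above the minimum at the reactant end of the path at M06-2X/6-311+G(d,p)//B3LYP-D3(BJ)/def2-SVP in the gas phase. A third yields an 8.3 kcal/mol barrier in free energy (harmonic, 1 M) above the minimum at the reactant end of the path at M06-2X/def2-TZVP//B3LYP-D3(BJ)/def2-SVP in the gas phase. The level of the geometries themselves gives a 7.3 kcal/mol barrier in free energy (harmonic, 1 M) above the minimum at the reactant end of the path at B3LYP-D3(BJ)/def2-SVP in the gas phase. The blind forecast of 13.0 kcal/mol for the barrier in free energy (harmonic, 1 M) above the minimum at the reactant end of the path at B3LYP-D3(BJ)/def2-SVP in the gas phase came out 5.7 kcal/mol too high.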